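Take the groups on the reacting atoms in this reaction: `[c:1]1(-c2ccc(cc2)C(NCC(NCC(=O)N[C@@H](C(=O)O)C)=O)=O)[n:6][n:5][c:4]([n:3][n:9]1)C.[CH:8]1=[CH:10]CC1>>c1(ccc(C(=O)NCC(NCC(=O)N[C@H](C)C(=O)O)=O)cc1)[C@@:1]12[C@H:10]3CC[C@H:8]3[C@@:4]([N:5]=[N:6]2)(C)[N:3]=[N:9]1`. C1 carries a benzene ring, and that ring carries a long amide chain. C4 carries a methyl group. C10 and C8 are the alkene carbons of the cyclobutene, and each bears one hydrogen and a ring methylene. The substrate has a six-membered ring holding four nitrogens.

What has to change? Two bonds form: C1-C10 and C4-C8. C10-C8 turns into a single bond. N5-N6 and N9-N3 rise to double bonds, and the four ring bonds N6-C1, C1-N9, C4-N5 and C4-N3 drop to single bonds. This is a cycloaddition of an alkene to a tetrazine, as far as the bicycle that still holds nitrogen. Both energies and geometries were produced by OrbMol v2 (a neural network potential). The potential mimics ωB97M-V/def2-TZVPD. A small network taught on similar steps at the potential's target DFT level corrected geometries and energies alike.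

Now look at the two ring carbons again. One bears the benzene ring, the other a methyl group. Do the two forming bonds differ in length at the saddle point? C1-C10 in the transition state, 2.17 Å, and C4-C8, 2.15 Å, are about the same. For comparison, take C1-C10 measuring 1.55 Å at the product end of the path and C4-C8 measuring 1.54 Å in the path's last minimum.

How far have the bonds changed at that saddle point? For that you need one convention: GFN2-xTB provided both the charges and the Wiberg bond orders. The two new bonds show a bond order of 0.28 for C1-C10 at the transition state and a bond order of 0.29 for C4-C8. The alkene bond of the cyclobutene shows a bond order of 1.53 for C10-C8. And the nitrogen pairs of the ring? You find a bond order of 1.52 for N5-N6 and a bond order of 1.54 for N9-N3. Around C1 the calculation yields a bond order of 1.22 for N6-C1 and a bond order of 1.24 for C1-N9. Around C4 it has a bond order of 1.25 for C4-N5 and a bond order of 1.23 for C4-N3.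

Which partner gives electrons? The cyclobutene has given up electron density at the transition state, and the substrate has taken up electron density at the transition state.

Now, how large is the barrier? For the energies, barriers count from the isolated molecules, as gas-phase electronic energy. In the calculation this step has a barrier of 8.0 kcal/mol. The barrier comes from one initial conformer.

And how do the two sides of the step compare? The computed balance is a -32.0 kcal/mol reaction energy, between the isolated, relaxed molecules of the two sides.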